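Start with the structures in `C1C[C:9](=[CH2:1])[C:5]1=[CH2:8].C/[N:3]=[CH:6]/c1ccoc1>>C[N:3]1[CH2:1][C:9]2=[C:5](CC2)[CH2:8][C@H:6]1c1ccoc1`. N3 carries a methyl group, and C6 carries a furyl group and one hydrogen. In the other partner C1 and C8 are methylene ends, standing on C9 and C5 respectively, and C9 and C5 are neighbours in a four-membered ring.

The step drawn here, read from left to right, is a hetero-Diels-Alder reaction of a diene with a heterodienophile.

What has to change? C8-C6 and C1-N3 form, and C6-N3 drops to a single bond. C5-C9 rises to a double bond, while C8-C5 and C9-C1 drop to single bonds. The saddle point of this step is exo, and its reacting atoms form a ring of six atoms.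

So what would you expect for the climb? The forecaster reasoned that the four-membered ring would spare the diene any conformational cost. It thought that the open methylene ends would favour bond formation. The forecaster judged that the imine would react reluctantly without an activating group on nitrogen. It expected the furyl conjugation to stabilise the imine and to raise the barrier.

And the energy of the whole step? The forecaster expected a favourable trade of two pi bonds for two sigma bonds. It thought that the new double bond inside the four-membered ring would cost something, and it reasoned that the lost furyl conjugation would trim the gain further.

Now you need a convention: energies are given in electronic energy at ωB97M-V/def2-TZVP//B3LYP-D3(BJ)/def2-SVP in the gas phase and a barrier is counted from the separated molecules, unless something else is named. For this saddle point the calculation arrives at a barrier that comes to 23.7 kcal/mol in electronic energy above the separated molecules at ωB97M-V/def2-TZVP//B3LYP-D3(BJ)/def2-SVP in the gas phase.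

The blind forecast of 23.0 kcal/mol for the barrier in electronic energy above the separated molecules at ωB97M-V/def2-TZVP//B3LYP-D3(BJ)/def2-SVP in the gas phase turned out 0.7 kcal/mol too low, which counts as a hit.

What happens once the vibrations enter? You meet a barrier that comes to 25.6 kcal/mol in electronic energy with zero-point energy above the separated molecules at ωB97M-V/def2-TZVP//B3LYP-D3(BJ)/def2-SVP in the gas phase. Thermal terms bring you to a barrier that comes to 24.9 kcal/mol in enthalpy above the separated molecules at ωB97M-V/def2-TZVP//B3LYP-D3(BJ)/def2-SVP in the gas phase. Go on to free energy, and the calculation reports a barrier that comes to 38.9 kcal/mol in free energy (harmonic, 1 atm) above the separated molecules at ωB97M-V/def2-TZVP//B3LYP-D3(BJ)/def2-SVP in the gas phase. Handle the low modes differently and you read a barrier that comes to 39.3 kcal/mol in free energy (low modes after Grimme, 1 atm) above the separated molecules at ωB97M-V/def2-TZVP//B3LYP-D3(BJ)/def2-SVP in the gas phase.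

What is a standard state? It is the reference at which a free energy is counted, for dissolved species a fixed molar concentration and for a gas a fixed pressure. Switch the standard state and you arrive at a barrier that comes to 37.0 kcal/mol in free energy (harmonic, 1 M) above the separated molecules at ωB97M-V/def2-TZVP//B3LYP-D3(BJ)/def2-SVP in the gas phase. The same switch from the other treatment of the low modes leads to a barrier that comes to 37.4 kcal/mol in free energy (low modes after Grimme, 1 M) above the separated molecules at ωB97M-V/def2-TZVP//B3LYP-D3(BJ)/def2-SVP in the gas phase.

Where does the step lead? The calculation finds a reaction energy that comes to -28.1 kcal/mol in electronic energy between the separate, relaxed molecules of the two sides at ωB97M-V/def2-TZVP//B3LYP-D3(BJ)/def2-SVP in the gas phase.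

The blind forecast of -34.0 kcal/mol for the reaction energy in electronic energy between the separate, relaxed molecules of the two sides at ωB97M-V/def2-TZVP//B3LYP-D3(BJ)/def2-SVP in the gas phase turned out 5.9 kcal/mol too low.

The path ends with a reaction energy that comes to -23.3 kcal/mol in electronic energy between the minima at the two ends of the path at ωB97M-V/def2-TZVP//B3LYP-D3(BJ)/def2-SVP in the gas phase. The same path carries a reaction energy that comes to -19.9 kcal/mol in electronic energy between the minima at the two ends of the path at B3LYP-D3(BJ)/def2-SVP in the gas phase.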